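This case begins at the reactant end of the path, with a five-membered ring, `[H]/N=[C:4]1/CO[CH:2]([CH3:8])[O:5]1`. Its members are C4, the methylene carbon, the unlabelled oxygen, C2 and O5. C4 also bears the doubly bonded nitrogen with its hydrogen, while C2 bears one hydrogen and the methyl carbon C8. Neither this molecule nor the species on the right of the arrow carries a formal charge. The step as drawn is `[H]/N=[C:4]1/CO[CH:2]([CH3:8])[O:5]1>>[H]/N=[C:4](/CO[CH:2]=[O:5])[CH3:8]`. Reading across the arrow, the ring is open on the right and C8 is bonded to C4 as a methyl group. Two bonds break, C8-C2 and C4-O5. One bond forms, C8-C4. C2-O5 rises to a double bond, so that C2 ends with O5, the unlabelled oxygen and its hydrogen as its neighbours. The methylene carbon, the unlabelled oxygen and the nitrogen keep their bonds as drawn. Only C2, C4, O5 and C8 enter the list of changing bonds. At the transition state the reacting atoms form a ring of four atoms: C8, C4, O5 and C2. The height of the barrier and the spacing of the bond changes along the path are matters for the calculation alone; the drawing holds neither.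

To follow these atoms along the path, two conventions are needed. Barriers are counted from the minimum at the reactant end of the path; unless something else is named they are given in electronic energy, in the gas phase, at B3LYP-D3(BJ)/def2-SVP. For the bonds, the charges are IAO charges and the bond orders are of Wiberg's kind, in the IAO basis. Take C8 with its two carbon neighbours, and O5 with C4: at 1% of the stretch of the path in which the bonds change the electronic energy at B3LYP-D3(BJ)/def2-SVP in the gas phase is 24.5 kcal/mol above the minimum at the reactant end of the path, with C8-C4 at 2.50 Å (bond order 0.01), C8-C2 at 1.56 Å (0.98), C4-O5 at 1.49 Å (0.90).

Where does the transition state lie? The transition state comes at 54% of the stretch of the path in which the bonds change. Judged by how far the bond changes have come at the transition state, 52% on average (under 40% early, over 60% late), the transition state is central; the per cent of the stretch says where it lies on the way, which is another measure. How high does it stand above the reactant end? The climb comes out as a barrier of 94.6 kcal/mol in electronic energy above the minimum at the reactant end of the path at B3LYP-D3(BJ)/def2-SVP in the gas phase. Beside it stands a barrier of 97.4 kcal/mol in electronic energy above the minimum at the reactant end of the path at ωB97M-V/def2-TZVP//B3LYP-D3(BJ)/def2-SVP in the gas phase.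

Do the bonds change together or one after the other? Along the path C8-C4 lags behind C4-O5. In the calculation, C4-O5 is half changed at 37% of the stretch of the path in which the bonds change, C8-C4 is half changed at 62% of that stretch, and C8-C2 is half changed at 52% of that stretch. Along the path the bonds change in one stage.

The pair to read next is C8 and C4, with C2 and O5 beside them: at 97% of the stretch of the path in which the bonds change the electronic energy at B3LYP-D3(BJ)/def2-SVP in the gas phase is 33.7 kcal/mol above the minimum at the reactant end of the path, with C8-C4 at 1.72 Å (bond order 0.92), C8-C2 at 2.41 Å (0.03), C4-O5 at 2.25 Å (0.05). The point at 97% of that stretch is not the path's end: its energy stands 36.4 kcal/mol above the minimum at the product end of the path. The calculation gives a -2.7 kcal/mol reaction energy in electronic energy between the minima at the two ends of the path at B3LYP-D3(BJ)/def2-SVP in the gas phase.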